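`NC1[CH2:8][CH:9]1[OH:6].N[CH:3]=[CH2:4]`

As drawn, a hydroxyl group sits on C9, an amino group sits on the ring carbon bonded to both C8 and C9, and a second amino group sits on C3 of the alkene partner in `NC1[CH2:8][CH:9]1[OH:6].N[CH:3]=[CH2:4]>>NC([CH2:8][CH:3](N)[CH3:4])[CH:9]=[O:6]`. The steps classed with this one are steps that start from two molecules, taken from a public data set and computed anew; they share one pattern of bonds with it: a carbon-carbon bond forms, a carbon-hydrogen bond forms, a carbon-carbon bond breaks, a hydrogen-oxygen bond breaks, a carbon-oxygen single bond becomes a double bond and a carbon-carbon double bond becomes a single bond. The sorting looks at the changing bonds and at which of them share an atom, at nothing beyond in the molecules; the members hold up to 10 non-hydrogen atoms. The molecule `NC1[CH2:8][CH:9]1[OH:6]` is a cyclopropane: C8 is the ring methylene, and C9 bears one hydrogen besides O6. The molecule `[CH2:4]=[CH:3]N` is an enamine whose C3 bears one hydrogen and whose C4 is a methylene end. The ring bond C8-C9 breaks, and the O6-H6 bond breaks too. The C3-C8 bond forms between the ring methylene and the enamine carbon that bears the amino group, and the C4-H6 bond forms at the methylene end. C9-O6 rises to a double bond and C3-C4 drops to a single bond. At the saddle point the reacting atoms H6, O6, C9, C8, C3 and C4 form a ring of six atoms. The product is an open chain: C9 is now an aldehyde carbon, C4 is a methyl group, C3 bears its amino group, C4 and C8, and C8 is a chain methylene. B3LYP-D3(BJ)/def2-SVP for energies, geometries and harmonic frequencies alike, ideal gases at 298.15 K and 1 atm each; in this class two molecules meet at the saddle point, and barriers count from the separated molecules. To the electronic barrier are added the changes in zero-point energy and thermal enthalpy and the entropy term, which is minus the temperature times the change in entropy. This step's barrier goes from 27.2 kcal/mol in electronic energy to 38.4 kcal/mol in free energy: by +11.2 kcal/mol. At the saddle point the two partners travel and tumble as one body; the free motion that is lost shows in the entropy term, +12.6 kcal/mol by itself. Counted over 67 of the class's steps, the correction has a median of +9.3 kcal/mol; the middle four fifths reach from +7.6 kcal/mol to +10.8 kcal/mol; the step told here lies over that range. To estimate a further step of this class, add 9.3 kcal/mol to its electronic barrier and expect to be within 1.7 kcal/mol, as for at least four in five counted steps. This step's own sum, 36.5 kcal/mol, misses the computed 38.4 kcal/mol by 1.9 kcal/mol: outside the margin. This step's electronic barrier is better taken from ωB97M-V/def2-TZVP, which on the same geometries gives 37.1 kcal/mol.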